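Each end of the diene `C/[CH:3]=[CH:8]/[CH:1]=[CH:2]/C` carries a methyl group, one on C3 and one on C2. In the heterodienophile `FC(F)[CH:7]=[O:6]`, C7 carries a difluoromethyl group and has O6 as its double-bonded neighbour. The step as drawn is `C/[CH:3]=[CH:8]/[CH:1]=[CH:2]/C.FC(F)[CH:7]=[O:6]>>C[C@@H:3]1[CH:8]=[CH:1][C@H:2](C)[O:6][C@@H:7]1C(F)F`. As drawn, from left to right, this step is a hetero-Diels-Alder reaction of a diene with a heterodienophile.

Which bonds must change? Two bonds form, C3-C7 and C2-O6, and the product holds a ring of six atoms: C3, C8, C1, C2, O6 and C7. C8-C1 rises to a double bond. C3-C8 drops to a single bond, C1-C2 drops to a single bond, and C7-O6 drops to a single bond.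

Where was the saddle point found? It was optimised at B3LYP-D3(BJ)/def2-SVP in the gas phase, and so were the minima on both sides. At the saddle point the reacting atoms form a ring of six atoms, and its shape is endo. Every other level named here is a single point on those geometries.

How high is the barrier, and how far does the number differ from level to level? The setting, unless another is named: electronic energy, B3LYP-D3(BJ)/def2-SVP, the gas phase, with a barrier measured from the separated molecules. The calculation finds an 11.1 kcal/mol barrier at B3LYP-D3(BJ)/def2-SVP in the gas phase, in electronic energy, above the separated molecules.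

Which value comes from a single point with another basis set? That single point yields a 10.8 kcal/mol barrier at B3LYP-D3(BJ)/6-31G(d)//B3LYP-D3(BJ)/def2-SVP in the gas phase, in electronic energy, above the separated molecules.

Two levels remain, each of them a single point as well. The first of the two returns a 14.4 kcal/mol barrier at ωB97X-D/def2-SVP//B3LYP-D3(BJ)/def2-SVP in the gas phase, in electronic energy, above the separated molecules. The second returns a 16.6 kcal/mol barrier at ωB97X-D/6-311+G(d,p)//B3LYP-D3(BJ)/def2-SVP in the gas phase, in electronic energy, above the separated molecules.

What separates the two ends of the step in energy? The step as a whole comes to a -32.4 kcal/mol reaction energy at B3LYP-D3(BJ)/def2-SVP in the gas phase, in electronic energy, between the separate, relaxed molecules of the two sides. The single point with the other basis set brings a -32.0 kcal/mol reaction energy at B3LYP-D3(BJ)/6-31G(d)//B3LYP-D3(BJ)/def2-SVP in the gas phase, in electronic energy, between the separate, relaxed molecules of the two sides. The remaining two levels bring a -38.3 kcal/mol reaction energy at ωB97X-D/def2-SVP//B3LYP-D3(BJ)/def2-SVP in the gas phase, in electronic energy, between the separate, relaxed molecules of the two sides and a -32.8 kcal/mol reaction energy at ωB97X-D/6-311+G(d,p)//B3LYP-D3(BJ)/def2-SVP in the gas phase, in electronic energy, between the separate, relaxed molecules of the two sides.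

How large is each shift of the barrier against the level of the geometry? Taking the levels in the same sequence, from B3LYP-D3(BJ)/def2-SVP to B3LYP-D3(BJ)/6-31G(d)//B3LYP-D3(BJ)/def2-SVP the barrier, counted from the separated molecules, moves by 0.3 kcal/mol: the two values count as about the same; both barriers are in electronic energy in the gas phase. Next, from B3LYP-D3(BJ)/def2-SVP to ωB97X-D/def2-SVP//B3LYP-D3(BJ)/def2-SVP the barrier, counted from the separated molecules, rises by 3.3 kcal/mol; both barriers are in electronic energy in the gas phase. Last, from B3LYP-D3(BJ)/def2-SVP to ωB97X-D/6-311+G(d,p)//B3LYP-D3(BJ)/def2-SVP the barrier, counted from the separated molecules, rises by 5.5 kcal/mol; both barriers are in electronic energy in the gas phase.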